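What barrier does the step `C[CH2:9][C@H:1](C#N)[O:5][C:2](C)=[O:4]>>C/[CH:9]=[CH:1]\C#N.C[C:2](=[O:5])[OH:4]` have, and what does its transition state look like? The forecaster could see the structures, the bonds that change, the level and the medium, and it could see no number of the calculation.

In the reactant, C1 carries one hydrogen, the cyano group, the ester oxygen O5 and the neighbouring carbon C9. C9 carries a methyl group and two hydrogens, one of them H9. O5 is joined to C2, and C2 carries a methyl group and the carbonyl oxygen O4. The atoms H9, C9, C1, O5, C2 and O4 make a chain with H9 and O4 at its ends. H9-O4 forms, while H9-C9 breaks and C1-O5 breaks. C9-C1 rises to a double bond, O5-C2 rises to a double bond and C2-O4 drops to a single bond. The two products are the alkene `C/C=C\C#N` and the acid `CC(=O)O`. At the transition state the reacting atoms form a ring of six atoms.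

As drawn, from left to right, this step is an ester pyrolysis (syn elimination of an acid from a carboxylic or carbonic ester).

The forecaster reasoned that the stretching of C1-O5 would be the main feature of the step and would put partial positive charge on C1. It reasoned that the strongly electron-withdrawing cyano group on C1 should resist that charge and should raise the barrier above that of a plain secondary alkyl acetate. The forecaster judged that H9 would give no compensating help, having no acidifying group beside it. It concluded that the barrier should come out somewhat above that plain case. The forecaster assumed a roughly synchronous transition state. It expected H9-C9 to be noticeably stretched and H9-O4 to be still long, with H9 a little nearer O4. The forecaster judged the transition state central.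

Energy comes next, and its convention with it: energies are given in free energy (low modes after Grimme, 1 atm) at ωB97M-V/def2-TZVP//B3LYP-D3(BJ)/def2-SVP in the gas phase and a barrier is counted from the reactant at its lowest located minimum, unless something else is named. The balance of the step is a reaction energy of -4.2 kcal/mol at ωB97M-V/def2-TZVP//B3LYP-D3(BJ)/def2-SVP in the gas phase, in free energy (low modes after Grimme, 1 atm), between the separate, relaxed molecules of the two sides. For the climb to the saddle point, level after level on the same structures (the saddle point and the minima on both sides, from B3LYP-D3(BJ)/def2-SVP), the barrier in free energy (low modes after Grimme, 1 atm) above the reactant at its lowest located minimum in the gas phase reads 43.0 kcal/mol at B3LYP-D3(BJ)/def2-SVP, 51.7 kcal/mol at M06-2X/6-311+G(d,p), 54.6 kcal/mol at M06-2X/6-31G(d), 48.8 kcal/mol at ωB97X-D/def2-TZVP and 49.4 kcal/mol at ωB97M-V/def2-TZVP. The blind forecast of 45.0 kcal/mol for the barrier in free energy (low modes after Grimme, 1 atm) above the reactant at its lowest located minimum at ωB97M-V/def2-TZVP//B3LYP-D3(BJ)/def2-SVP in the gas phase was 4.4 kcal/mol too low.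

Going from the gas phase to the SMD (solvation model based on density) continuum model of acetonitrile at B3LYP-D3(BJ)/def2-SVP, in electronic energy, moves the barrier, counted from the reactant at its lowest located minimum, by 0.1 kcal/mol: the two values count as about the same. Going from the gas phase to the SMD (solvation model based on density) continuum model of toluene at B3LYP-D3(BJ)/def2-SVP, in electronic energy, moves the barrier, counted from the reactant at its lowest located minimum, by 0.1 kcal/mol: the two values count as about the same.

The geometry of the saddle point comes after the energies. The hydrogen in transit is attached to C9 in the reactant and to O4 in the product, and each of its two contacts has its own question. The carbon side of the transfer has an H9-C9 distance of 1.10 Å at the reactant end of the path and an H9-C9 distance of 1.30 Å at the transition state. The forecast of 1.35 Å for H9-C9 was 0.05 Å too long, which counts as a hit. For the oxygen side the path holds an H9-O4 distance of 0.97 Å at the product end of the path and an H9-O4 distance of 1.33 Å at the transition state. The forecast of 1.25 Å for H9-O4 was 0.08 Å too short, which counts as a hit. The carbon-oxygen bond of the ester shows a C1-O5 distance of 1.44 Å at the reactant end of the path and a C1-O5 distance of 1.99 Å at the transition state. The saddle point also has an angle H9-C9-C1-O5 of 8° at the transition state.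

Lengths alone leave open how much of each bond remains, and bond orders speak to that. By bond order is meant the Wiberg bond order in the IAO basis, by charge the IAO charge, at B3LYP-D3(BJ)/def2-SVP. The three bonds that form or break carry an H9-O4 bond order of 0.35 at the transition state, an H9-C9 bond order of 0.47 and a C1-O5 bond order of 0.37. The bond order of H9-C9 at the transition state, 0.47, is larger than that of C1-O5, 0.37. The remaining bonds of the ring carry a C9-C1 bond order of 1.30 at the transition state, an O5-C2 bond order of 1.42 and a C2-O4 bond order of 1.44.

The charges of the atoms in the ring come next. The hydrogen in transit has a charge of 0.14 e on H9 at the reactant end of the path and a charge of 0.27 e on H9 at the transition state. The ester oxygen has a charge of -0.35 e on O5 at the reactant end of the path and a charge of -0.45 e on O5 at the transition state.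

What remains is the place of the saddle point between the two ends of the path. H9-O4 has covered 42% of the way to its product bond order. H9-C9 has covered 50% of the way to its product bond order. C1-O5 has covered 60% of the way to its product bond order. On average the three forming and breaking bonds stand at 50% of their change in bond order. The path runs in one stage. As to the position of the transition state, the blind forecast that the transition state would be central holds: the saddle point is central.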